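Look at the drawing with me: `C[N+:3]([B-:8](F)(F)[CH2:6][C:7](c1ccncc1)=[CH2:1])=[CH2:2]>>C[N:3]([B:8](F)F)[CH2:2][CH2:1][C:7](c1ccncc1)=[CH2:6]`. Who sits on the reacting atoms? C2 is a methylene end, double-bonded to N3, and N3 also carries a methyl group and B8. N3 bears a formal positive charge, B8 a formal negative one. B8 holds two fluorines and C6, a methylene. C6 leads on to C7, and C7 bears a pyridine ring and the methylene end C1.

Now, what has to change on the way to the right-hand side? C1-C2 forms. C6-B8 breaks. C7-C6 rises to a double bond. C1-C7 drops to a single bond, and N3-C2 drops to a single bond too. At the saddle point the reacting atoms form a ring of six atoms, in a chair shape. As drawn, from left to right, this step is a transfer of the allyl group from boron to the imine carbon within the adduct of an allylborane with an imine, over a ring of six, giving an aminoborane.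

So what is the barrier of this step? You will want to ask two things straight away: from which point is it counted, and what happens to the number when the level changes? Let us fix our terms: here the level is ωB97M-V/def2-TZVP//B3LYP-D3(BJ)/def2-SVP in the gas phase, energies are told in electronic energy and a barrier is measured from the reactant at its lowest located minimum, save where something else is named. On that count the step has a barrier that comes to 8.8 kcal/mol above the reactant at its lowest located minimum, in electronic energy at ωB97M-V/def2-TZVP//B3LYP-D3(BJ)/def2-SVP in the gas phase.

Where else can the count begin? The minimum at the reactant end of the path is a starting point of its own, and from there you get a barrier that comes to 7.8 kcal/mol above the minimum at the reactant end of the path, in electronic energy at ωB97M-V/def2-TZVP//B3LYP-D3(BJ)/def2-SVP in the gas phase.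

Next, keep the geometries and change the level. Keeping the structures of the saddle point and of the minima on both sides as B3LYP-D3(BJ)/def2-SVP gave them, the barrier in electronic energy above the reactant at its lowest located minimum in the gas phase is 4.4 kcal/mol at B3LYP-D3(BJ)/def2-SVP, 8.0 kcal/mol at M06-2X/6-311+G(d,p), 7.9 kcal/mol at M06-2X/def2-TZVP, 3.6 kcal/mol at PBE0-D3(BJ)/def2-TZVP and 8.8 kcal/mol at ωB97M-V/def2-TZVP. How does each of these stand against the level that produced the geometries? Take one pair at a time. To begin with, in electronic energy in the gas phase, the change from B3LYP-D3(BJ)/def2-SVP to M06-2X/6-311+G(d,p)//B3LYP-D3(BJ)/def2-SVP raises the barrier, counted from the reactant at its lowest located minimum, by 3.6 kcal/mol. Next, in electronic energy in the gas phase, the change from B3LYP-D3(BJ)/def2-SVP to M06-2X/def2-TZVP//B3LYP-D3(BJ)/def2-SVP raises the barrier, counted from the reactant at its lowest located minimum, by 3.5 kcal/mol. Finally, in electronic energy in the gas phase, the change from B3LYP-D3(BJ)/def2-SVP to PBE0-D3(BJ)/def2-TZVP//B3LYP-D3(BJ)/def2-SVP moves the barrier, counted from the reactant at its lowest located minimum, by 0.8 kcal/mol: the two values count as about the same.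

And where does the step lead? The step has a reaction energy of -24.7 kcal/mol between the minima at the two ends of the path, in electronic energy at ωB97M-V/def2-TZVP//B3LYP-D3(BJ)/def2-SVP in the gas phase. The path also shows a reaction energy of -23.3 kcal/mol between the minima at the two ends of the path, in electronic energy at B3LYP-D3(BJ)/def2-SVP in the gas phase.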